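`C[C:4]([CH:7]=[CH2:1])=[CH2:2].O=C1OCC[C:8]1=[CH2:3]`

Six atoms make up the ring in which the bonds change: C1, C7, C4, C2, C8 and C3, in that order around the ring. Four of them belong to isoprene, `[CH2:1]=[CH:7][C:4](=[CH2:2])C`, and two to the lactone `[CH2:3]=[C:8]1CCOC1=O`. In isoprene, C1 and C2 are the two methylene ends of the open chain, C7 is the inner carbon that carries a hydrogen, and C4 is the inner carbon that carries the methyl group. In the lactone, C3 is an exocyclic methylene end, doubly bonded to the ring carbon C8. C8 has two other neighbours: the carbonyl carbon of the ester group and a ring methylene group. The lactone ring holds five atoms: the carbonyl carbon, the ring oxygen, two methylene carbons and the carbon that bears the exocyclic methylene group. Two bonds form in this reaction: C1-C3 forms between a methylene end of isoprene and the methylene end of the lactone, and C2-C8 forms between the other methylene end of isoprene and the ring carbon that bears the carbonyl group. In the same step, C7-C4 rises to a double bond, C1-C7 drops to a single bond, C4-C2 drops to a single bond, and C3-C8 drops to a single bond. The transition state has the endo shape. The product is the spiro compound `C[C:4]1=[CH:7][CH2:1][CH2:3][C@@:8]2(CCOC2=O)[CH2:2]1`. Its new carbocycle has six members and one double bond. That double bond lies between C4 and C7, and the methyl group stays on C4. C1 and C3 are now neighbouring methylene groups, and C2 is a methylene group between C4 and C8. C8 is the spiro centre shared by the two rings, and the ester group of the intact lactone ring stands directly on it.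

For this reaction's class there is a card, counted over 43 reactions that we computed ourselves; as drawn, each is a Diels-Alder reaction, and each has a path that joins its two ends; all of them are computed here along the path that puts the dienophile's carbonyl, cyano or nitro group endo (under the diene, towards its two inner carbons) and places the carbon that bears it 1,3 to the diene's substituted carbon on the new ring, and pair a 2-substituted open-chain diene with a 1,1-disubstituted alkene. A barrier counts from the separated molecules; all energies are electronic, at ωB97M-V/def2-TZVP//B3LYP-D3(BJ)/def2-SVP in the gas phase. From 14.4 kcal/mol to 19.2 kcal/mol run the middle eight tenths of the card's barriers; the median of all is 16.9 kcal/mol. As an estimate for a member left out, the median of the others has a mean absolute error of 1.6 kcal/mol; for 63% of the members it lies within two kcal/mol. Made without this reaction, the estimate is 16.9 kcal/mol. The barrier from the calculation itself is 18.0 kcal/mol. Among the card's barriers this one lies inside the span that holds eight of ten. The estimate missed by 1.1 kcal/mol, too low; that is about as large as the card's mean error of 1.6 kcal/mol. At the saddle point, for C1-C3 eight of ten of the card's reactions have 1.98 Å to 2.11 Å, the card estimates 2.04 Å, and the calculation gives 2.09 Å; for C2-C8 eight of ten of the card's reactions have 2.44 Å to 2.68 Å, the card estimates 2.56 Å, and the calculation gives 2.50 Å. By how far its bonds have changed, this is an early transition state.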